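`C(Cc1ccccc1)c1c2n([c:7]([NH:5][C:1](=[O:4])[CH3:3])[c:6](C)n2)ccc1`

The part that moves is the acetyl group on N5, which swings about C1-N5 while the fused ring system holds its place. Here is the whole molecule: `C(Cc1ccccc1)c1c2n([c:7]([NH:5][C:1](=[O:4])[CH3:3])[c:6](C)n2)ccc1`. The motion is a turn around the carbon-nitrogen bond of an N-aryl amide. Start and end share this drawing, and every bond stays in place. N5 carries H5, the acetyl carbon C1 and the ring carbon C7. That ring carbon belongs to a fused pair of aromatic rings, with a methyl on its neighbour C6 and a phenylethyl chain on the far ring. The source of both energies and geometries is a neural network potential named OrbMol v2.

Having seen a note on the starting form, the drawing and the kind of step, and no number, the forecaster read the labels as placing the start in the less favoured amide form, with H5 beside O4 and C7 beside C3. It took the end for the usual secondary amide arrangement, with the ring beside O4 and H5 opposite, and judged the motion downhill. It reasoned that the methyl on C6 and the fused ring forced the ring well out of the amide plane in both forms, which eased the clash at the start, while the end still gained dipole relief and a weak contact between O4 and the ring hydrogen next to the bridgehead nitrogen. It traced the barrier to breaking the overlap between the nitrogen lone pair and the carbonyl, and held that the twisted, electron-rich ring competed little for that lone pair, which kept the barrier fairly high. It then placed the barrier below that of a plain alkyl amide, as the climb began from the higher minimum and rotation released some strain. At the transition state it pictured C1-N5 losing its partial double bond and stretching toward a single bond to a pyramidalised nitrogen.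

The calculation then took over. OrbMol v2 was fitted to ωB97M-V with def2-TZVPD. Each verdict follows its result. The measure is gas-phase electronic energy, from the starting form, except where stated. The turn costs a barrier of 17.0 kcal/mol in electronic energy. The path began from a single starting conformer. Thermal corrections leave 17.0 kcal/mol as the free energy of activation at 298 K and one atmosphere (low modes after Grimme). For the barrier in electronic energy the guess stood at 16.0 kcal/mol, 1.0 kcal/mol too low. The profile also holds a barrier of 15.4 kcal/mol in electronic energy for the way back. Counted from the start, the final form is 1.6 kcal/mol higher in electronic energy. On the end minus the start in electronic energy the forecaster said -3.0 kcal/mol, which is 4.6 kcal/mol too low. In free energy at 298 K the end lies at 1.4 kcal/mol against the start.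

Now the geometry, which carries the story of the turn. H5 and C7 trade places: H5 is on the side of O4 in the first minimum, C7 in the second minimum. The torsion O4-C1-N5-H5 reads 71° in the transition state, against about 0° in the first minimum and about 180° in the second minimum. The torsion O4-C1-N5-C7 is about 180° in the first minimum, -61° at the saddle point and about -5° in the second minimum. At the saddle point both groups on N5 lean toward O4, one on each face of the carbonyl plane. The tilt about N5-C7, counted from flat, goes from about 90° in the first minimum to about 75° at the saddle point and to about 65° in the second minimum. At the transition state the sum of the three bond angles at N5 comes to about 340°; it is 360° in the first minimum and 360° in the second minimum. Just one of the two paths over the top was calculated. C1-O4 goes from 1.21 Å in the first minimum to 1.20 Å at the saddle and to 1.21 Å in the second minimum. C1-C3 moves from 1.51 Å through 1.50 Å at the saddle to 1.51 Å. At the transition state C1-N5 measures 1.45 Å; it is 1.38 Å in the first minimum and 1.38 Å in the second minimum. The guess for the axis at the saddle point, 1.44 Å, came out 0.01 Å too short.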